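Which bonds have to be made and broken? In `C[C:7]1=[CH:3][CH2:5][CH:2]=[C:10](c2cccc(C#N)c2)[CH2:6]1>>C[c:7]1[cH:3][cH:5][cH:2][c:10](-c2cccc(C#N)c2)[cH:6]1.[H][H]` the H5-H6 bond forms, while H5-C5 and C6-H6 break.

As drawn, from left to right, this step is a loss of dihydrogen from a cyclohexa-1,4-diene to an arene.

What is the reactant? It is a six-membered carbon ring with two double bonds, C3-C7 and C10-C2, drawn on opposite sides of the ring. Between these double bonds stand two methylene carbons, C5 and C6, which face each other across the ring. The molecule is neutral, and no atom in it bears a formal charge.

What sits at the reacting atoms? C5 is bonded to C3 and C2, each of which bears one hydrogen, and it carries H5 and one further hydrogen. C6 is bonded to C7 and C10, and it carries H6 and one further hydrogen. Its two ring neighbours are the substituted carbons: C7 bears a methyl group, and C10 bears a phenyl ring with a cyano group meta to the bond that joins the two rings.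

What is new in the products? H5 and H6 now form a molecule of dihydrogen, and the former diene ring is a benzene ring in which C5 and C6 bear one hydrogen each. C5-C3, C5-C2, C7-C6 and C6-C10 gain double-bond character, and C3-C7 and C10-C2 lose double-bond character.

The geometries come from B3LYP-D3(BJ)/def2-SVP; the barriers, electronic energies in the gas phase, count from the reactant at its lowest located minimum.

+0.3 kcal/mol: by so much this step's barrier moves from B3LYP-D3(BJ)/def2-SVP, 46.5 kcal/mol, to B3LYP-D3(BJ)/def2-TZVP, 46.8 kcal/mol.

Eight of ten of the 100 steps of its class computed alike show a move between +0.2 kcal/mol and +0.6 kcal/mol, with a median of +0.4 kcal/mol: this step lies inside that span.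

In eight of ten or more of these steps the class's median, added to the barrier at B3LYP-D3(BJ)/def2-SVP, gave the barrier at B3LYP-D3(BJ)/def2-TZVP to within 0.2 kcal/mol: on a next step of the class computed alike allow for that much.

0.3 kcal/mol is this step's miss with nothing added, 0.1 kcal/mol its miss with the median added (46.5 kcal/mol gives 46.9 kcal/mol, against 46.8 kcal/mol at B3LYP-D3(BJ)/def2-TZVP); the second is within the allowance.

This step belongs to the 100 steps counted.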